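`c1ccc(C[C:7][F:6])nc1.C1CC1[SiH3:1]`

How much of the Si1-H1 bond is left at the transition state of this step? Here is the step as drawn: `c1ccc(C[C:7][F:6])nc1.C1CC1[SiH3:1]>>c1ccc(C[C@H:7]([F:6])[SiH2:1]C2CC2)nc1`. As drawn, from left to right, this step is an insertion of a singlet carbene into the Si-H bond of a hydrosilane. Partner A is `[F:6][C:7]Cc1ccccn1`, which bears F6 and C7, and partner B is `[SiH3:1]C1CC1`, which bears Si1 and H1.

Reading partner A: C7 has two bonded neighbours, F6 and a methylene carbon, and that methylene carbon hangs on a six-membered ring with one nitrogen, at the ring carbon next to that nitrogen. Reading partner B: Si1 bears H1, two further hydrogens and a three-membered carbon ring. Two bonds form, C7-Si1 and C7-H1, and one breaks, Si1-H1, with H1 moving from silicon to carbon. A note on terms for later: charges are IAO charges and bond orders are Wiberg bond orders in the IAO basis, at B3LYP-D3(BJ)/def2-SVP. Open questions: how long are these three bonds at the transition state, how far has each come, which partner gives electrons, what does bending cost, how high is the barrier, and where does the step end?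

The optimised structure has C7-Si1 at 2.67 Å and C7-H1 at 1.94 Å and Si1-H1 at 1.50 Å at the transition state, and it shows a single imaginary frequency of 101i cm-1. The starting value for the bond in the opening question is Si1-H1 measuring 1.49 Å at the reactant end of the path. Which bonds carry the motion across the top? C7-Si1 makes up 68% of the stretching of the three forming and breaking bonds in the imaginary mode, C7-H1 makes up 32% of the stretching of the three forming and breaking bonds in the imaginary mode, and Si1-H1 makes up 0% of the stretching of the three forming and breaking bonds in the imaginary mode.

Back to the opening question: the transition state has Si1-H1 with a bond order of 0.79 at the transition state, and Si1-H1 has covered 15% of the way to its product bond order. The two new bonds at C7? The bond order of C7-Si1 at the transition state, 0.18, and that of C7-H1, 0.15, are about the same. At the transition state, Si1-H1 and C7-H1 are about equally far along. Where on the path does that put us? The three forming and breaking bonds have made 16% of their change in bond order on average at the transition state, and the transition state is early.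

Which partner gives electrons? Partner B has given up 0.07 e of charge at the transition state, and partner A has taken up 0.07 e of charge at the transition state. On the orbital side, the gap from the HOMO of partner B to the LUMO of partner A at B3LYP-D3(BJ)/def2-SVP, 5.9 eV, is smaller than the gap from the HOMO of partner A to the LUMO of partner B at B3LYP-D3(BJ)/def2-SVP, 7.4 eV.

Now energies. The setting, unless another is named: free energy (harmonic, 1 M), ωB97M-V/def2-TZVP//B3LYP-D3(BJ)/def2-SVP, the gas phase, with a barrier measured from the complex of the two partners. What does it cost to bend each partner into shape? The electronic distortion energy of partner A at B3LYP-D3(BJ)/def2-SVP in the gas phase, 1.0 kcal/mol, and that of partner B, 0.9 kcal/mol, are about the same. Set against that, the calculation has an electronic interaction energy of -7.2 kcal/mol between the two distorted partners at the transition state at B3LYP-D3(BJ)/def2-SVP in the gas phase.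

How high is the barrier? The calculation gives a 3.5 kcal/mol barrier in free energy (harmonic, 1 M) above the complex of the two partners at ωB97M-V/def2-TZVP//B3LYP-D3(BJ)/def2-SVP in the gas phase. And where does the step end? It ends with a reaction energy of -71.5 kcal/mol in free energy (harmonic, 1 M) between the minima at the two ends of the path at ωB97M-V/def2-TZVP//B3LYP-D3(BJ)/def2-SVP in the gas phase.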